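`CN(C)/[CH:3]=[CH:6]/[CH:8]=[CH2:2].CO/[CH:7]=[CH:1]/C#N`

We begin with the ring of six reacting atoms at the saddle point, C3, C6, C8, C2, C7 and C1, and with the step that brings them there: `CN(C)/[CH:3]=[CH:6]/[CH:8]=[CH2:2].CO/[CH:7]=[CH:1]/C#N>>CO[C@@H:7]1[CH2:2][CH:8]=[CH:6][C@H:3](N(C)C)[C@H:1]1C#N`. As drawn, from left to right, this step is a Diels-Alder reaction.

Let us read the drawing slowly. On the left, C3 carries the dimethylamino group and C2 is the methylene end of the chain C3, C6, C8, C2. In the second molecule, C7 carries the methoxy group and C1 carries the cyano group. In the product, C2-C7 is a new bond and C3-C1 is a new bond. C7-C1 drops to a single bond, C2-C8 and C6-C3 drop to single bonds, and C8-C6 rises to a double bond. The transition state on this path is exo, with the cyano group as the reference group.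

We locate the saddle point and the minima on both sides at B3LYP-D3(BJ)/def2-SVP, and each other level is a single point on those geometries. That leaves some questions for the board. If we hold these structures and pass to PBE0-D3(BJ)/def2-TZVP, what happens to the barrier? What happens at ωB97X-D/6-311+G(d,p)? And how high is the barrier at each level?

Before we write down any energy, we settle the convention: energies are given in electronic energy at B3LYP-D3(BJ)/def2-SVP in the gas phase and a barrier is counted from the separated molecules, unless something else is named.

We start with the shifts, one level at a time. In electronic energy in the gas phase, the change from B3LYP-D3(BJ)/def2-SVP to PBE0-D3(BJ)/def2-TZVP//B3LYP-D3(BJ)/def2-SVP moves the barrier, counted from the separated molecules, by 0.5 kcal/mol: the two values count as about the same. Now the second level on our board: in electronic energy in the gas phase, the change from B3LYP-D3(BJ)/def2-SVP to ωB97X-D/6-311+G(d,p)//B3LYP-D3(BJ)/def2-SVP raises the barrier, counted from the separated molecules, by 4.3 kcal/mol.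

With the shifts in place, we write the barriers in the same order of levels. The geometry's own level carries a 12.4 kcal/mol barrier in electronic energy above the separated molecules at B3LYP-D3(BJ)/def2-SVP in the gas phase. Beside it stands a 12.9 kcal/mol barrier in electronic energy above the separated molecules at PBE0-D3(BJ)/def2-TZVP//B3LYP-D3(BJ)/def2-SVP in the gas phase. Then comes a 16.7 kcal/mol barrier in electronic energy above the separated molecules at ωB97X-D/6-311+G(d,p)//B3LYP-D3(BJ)/def2-SVP in the gas phase.

Now the other end of the path, the product `CO[C@@H]1CC=C[C@H](N(C)C)[C@H]1C#N` set against the two starting molecules. For the step as drawn, the calculation gives a reaction energy of -27.8 kcal/mol in electronic energy between the separate, relaxed molecules of the two sides at B3LYP-D3(BJ)/def2-SVP in the gas phase. Beside it we write a reaction energy of -31.4 kcal/mol in electronic energy between the separate, relaxed molecules of the two sides at PBE0-D3(BJ)/def2-TZVP//B3LYP-D3(BJ)/def2-SVP in the gas phase. The final entry on the board is a reaction energy of -33.0 kcal/mol in electronic energy between the separate, relaxed molecules of the two sides at ωB97X-D/6-311+G(d,p)//B3LYP-D3(BJ)/def2-SVP in the gas phase.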